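The forecaster could see two drawn structures, the list of bonds that change, and the level and medium asked for; no optimised geometry, no energy and no bond order lay before it. What follows sets that reasoning beside the calculation for this one case.

The reaction is `C[CH:8]=[N+:6]=[N-:1].CC[C:7](C)=[CH2:2]>>CC[C@@:7]1(C)[N:1]=[N:6][C@@H:8](C)[CH2:2]1`. To fix the names, partner A is `C[CH:8]=[N+:6]=[N-:1]`, which bears N1, N6 and C8, and partner B is `[CH2:2]=[C:7](C)CC`, which bears C2 and C7. Read from the drawing, C8 carries a methyl group and a hydrogen, N1 is the terminal nitrogen, C2 is a methylene end, and C7 carries a methyl and an ethyl group. Two new bonds appear, C8-C2 forms and N1-C7 forms, and the product `CC[C@]1(C)C[C@H](C)N=N1` holds a ring of five atoms in which the two nitrogens stay joined by a double bond.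

From these structures the forecaster reasoned that the carbon of the diazo unit would act as the nucleophilic end and would approach the open methylene carbon. It reasoned that the carbon-carbon contact should therefore be tighter at the saddle point than the nitrogen-carbon contact. The forecaster argued that the nitrogen end would have to reach a carbon already bearing two alkyl groups, so that this contact should remain distinctly stretched. On the energy, the forecaster judged that a plain alkyl alkene and a plain alkyl diazo compound would be only a moderate electronic pair, and it thought that the added alkyl groups should push the barrier up. It assumed that counting from the complex would add something further to the climb. With both contacts expected to be stretched against their final lengths and a strong release of energy expected on ring closure, the forecaster concluded that the saddle point should lie on the reactant side of the path.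

Now to the optimised structures. In the calculation, the path runs in one stage, and the reacting atoms form a ring of five atoms at the saddle point, which carries a single imaginary frequency of 459i cm-1. The carbon-carbon contact comes first in this account: the optimised saddle point has C8-C2 at 2.25 Å at the transition state. The forecast of 2.20 Å for C8-C2 is 0.05 Å shorter than the calculated value and counts as a hit. For reference, the same pair of atoms ends as C8-C2 at 1.53 Å at the product end of the path. The nitrogen end of partner A is found with N1-C7 at 2.32 Å at the transition state. On this second distance, the forecast of 2.60 Å for N1-C7 is 0.28 Å longer than the calculated value.

Distances say only part of how far bonding has come, and a second measure needs a definition: by bond order is meant the Wiberg bond order in the IAO basis, by charge the IAO charge, at B3LYP-D3(BJ)/def2-SVP. On that measure, the bond order of C8-C2 at the transition state, 0.34, is larger than that of N1-C7, 0.26. Set against the product values, C8-C2 has covered 34% of the way to its product bond order at the transition state, and N1-C7 has covered 28% of the way to its product bond order. As to where the saddle point lies on the path, the two forming bonds have made 31% of their change in bond order on average. The blind forecast that the transition state would be early holds: the saddle point is early.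

The energies need a convention before any is quoted: barriers are counted from the complex of the two partners; unless something else is named they are given in electronic energy, in the gas phase, at ωB97M-V/def2-TZVP//B3LYP-D3(BJ)/def2-SVP. The path between its two minima comes with a reaction energy of -39.5 kcal/mol in electronic energy between the minima at the two ends of the path at ωB97M-V/def2-TZVP//B3LYP-D3(BJ)/def2-SVP in the gas phase. How the cost of reaching the saddle point is divided between the molecules is available only from the separated molecules, where the 18.1 kcal/mol of electronic energy to distort partner A, the 7.0 kcal/mol of electronic energy to distort partner B and the electronic interaction energy of -13.1 kcal/mol between them add up to the barrier of 12.0 kcal/mol in electronic energy above the separated molecules at B3LYP-D3(BJ)/def2-SVP in the gas phase. The choice of functional also matters for what is and is not shown, and two single-point results may stand for the range: a 16.4 kcal/mol barrier in electronic energy above the complex of the two partners at PBE0-D3(BJ)/def2-TZVP//B3LYP-D3(BJ)/def2-SVP in the gas phase on one side and a 19.3 kcal/mol barrier in electronic energy above the complex of the two partners at ωB97X-D/def2-SVP//B3LYP-D3(BJ)/def2-SVP in the gas phase on the other. The value against which the estimate is to be read is an 18.6 kcal/mol barrier in electronic energy above the complex of the two partners at ωB97M-V/def2-TZVP//B3LYP-D3(BJ)/def2-SVP in the gas phase. The blind forecast of 16.0 kcal/mol for the barrier in electronic energy above the complex of the two partners at ωB97M-V/def2-TZVP//B3LYP-D3(BJ)/def2-SVP in the gas phase lies 2.6 kcal/mol under the calculated value.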